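`C[C@H:1]1[CH:3]=[C:6](C2CCC2)[CH2:8][S:5]1(=O)=O`

A: The forecaster pictured S5 as the bridge between C1 and C8.

B: Put the step down as drawn.

A: Here it is: `C[C@H:1]1[CH:3]=[C:6](C2CCC2)[CH2:8][S:5]1(=O)=O>>C/[CH:1]=[CH:3]/[C:6](C1CCC1)=[CH2:8].O=[S:5]=O`. As drawn, from left to right, this step is a cheletropic loss of sulfur dioxide from a 3-sulfolene to a diene.

B: Read the structures for me.

A: The reactant holds a five-membered ring. Its ring atoms are C1, C3, C6, C8 and S5. S5 carries two oxygens, C1 a methyl group and C6 a cyclobutyl group, and the ring double bond lies between C3 and C6. C1-S5 and C8-S5 break, C3-C6 drops to a single bond, and C1-C3 and C6-C8 each rise to a double bond.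

B: Where did the forecaster start on the height of the climb?

A: The forecaster reasoned that the methyl and cyclobutyl groups would weaken the cleaving bonds slightly. It expected a barrier somewhat under that of the unsubstituted ring.

B: And the two bonds at the saddle point?

A: The forecaster expected both carbon-sulfur bonds to be clearly stretched there. It reasoned that C1-S5 would be slightly the longer, because the secondary carbon C1 should carry partial charge and radical character more readily.

B: And the look of the whole structure?

A: The forecaster pictured the diene carbons partly planarised and the ring still largely intact. It concluded that the transition state would be central.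

B: Now the calculation. What are the two bonds like at the start?

A: The optimised structure starts from a C1-S5 distance of 1.86 Å at the reactant end of the path and a C8-S5 distance of 1.83 Å.

B: And at the saddle point?

A: On the methyl-bearing carbon the calculation has a C1-S5 distance of 2.48 Å at the transition state, and the forecast of 2.35 Å for C1-S5 came out 0.13 Å too short, which counts as a hit. At the methylene end the computed geometry shows a C8-S5 distance of 2.13 Å, and the forecast of 2.28 Å for C8-S5 came out 0.15 Å too long, which counts as a hit.

B: How far have those bonds changed?

A: By bond order is meant the Wiberg bond order in the IAO basis, by charge the IAO charge, at B3LYP-D3(BJ)/def2-SVP. The two carbon-sulfur bonds show a bond order of 0.26 for C1-S5 at the transition state and a bond order of 0.46 for C8-S5. C1-S5 stands at 64% of its change in bond order, and C8-S5 stands at 43% of its change in bond order. The two breaking bonds have made 53% of their change in bond order on average. The blind forecast that the transition state would be central holds: the saddle point is central.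

B: And the carbon frame?

A: The computed structure has a bond order of 1.41 for C1-C3 at the transition state, a bond order of 1.27 for C6-C8 and a bond order of 1.46 for C3-C6. The path has a single stage.

B: Then the energies. How do the two sides compare?

A: The level is ωB97M-V/def2-TZVP//B3LYP-D3(BJ)/def2-SVP in the gas phase and the energies are given in electronic energy, unless something else is named; a barrier is counted from the reactant at its lowest located minimum. For the overall change the calculation gives a reaction energy in electronic energy between the separate, relaxed molecules of the two sides at ωB97M-V/def2-TZVP//B3LYP-D3(BJ)/def2-SVP in the gas phase that comes to 18.8 kcal/mol.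

B: How high is the climb itself?

A: The computed path carries a barrier in electronic energy above the reactant at its lowest located minimum at ωB97M-V/def2-TZVP//B3LYP-D3(BJ)/def2-SVP in the gas phase that comes to 34.5 kcal/mol. The blind forecast of 30.0 kcal/mol for the barrier in electronic energy above the reactant at its lowest located minimum at ωB97M-V/def2-TZVP//B3LYP-D3(BJ)/def2-SVP in the gas phase came out 4.5 kcal/mol too low.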